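`CC(C)/[CH:1]=[S+:6]/[O-:7].C[C:3](C)=[CH:5]OC(F)(F)F`

Start with what the drawing shows. In the sulfine, C1 carries an isopropyl group and one hydrogen and is double-bonded to S6, which bears the formal positive charge. O7, bound to S6, bears the formal negative charge. In the alkene, C3 carries two methyl groups, while C5 carries one hydrogen and a trifluoromethoxy group. The step as drawn is `CC(C)/[CH:1]=[S+:6]/[O-:7].C[C:3](C)=[CH:5]OC(F)(F)F>>CC(C)[C@H:1]1[S:6][O:7][C:3](C)(C)[C@@H:5]1OC(F)(F)F`. As drawn, from left to right, this step is a 1,3-dipolar cycloaddition of a sulfine (a thiocarbonyl oxide) to an alkene. Two bonds form, C1-C5 and O7-C3. C1-S6 and C5-C3 each drop to a single bond. The product holds a five-membered ring.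

What has to be known next? How high is the climb, and how much energy comes back at the end? The drawing alone answers neither question.

The forecaster reasoned that the trifluoromethyl part would pull electron density away from the oxygen on C5. It expected a weaker pi donor than an ordinary alkoxy group, and it thought the alkene would be only modestly nucleophilic. The forecaster judged the sulfine to be a reactive partner and mistook its sulfur-oxygen linkage, which in a sulfine is short and strong, for a weak one. It concluded that the distortion needed to reach the transition state should be moderate. The forecaster reasoned that exchanging two pi bonds for two new sigma bonds should be exothermic. It expected the weak sulfur-oxygen single bond of the product to give some of that energy back, along with the lost conjugation of the alkene and the lost stabilisation of the dipole. It still expected a clearly downhill step.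

Which barrier is meant, though, and counted from where? Unless something else is named, an energy here is an electronic energy at ωB97M-V/def2-TZVP on geometries from B3LYP-D3(BJ)/def2-SVP in the gas phase, and a barrier is counted from the separated molecules. How high, then, is the saddle point? The calculation arrives at a 17.5 kcal/mol barrier in electronic energy above the separated molecules at ωB97M-V/def2-TZVP//B3LYP-D3(BJ)/def2-SVP in the gas phase. The blind forecast of 16.0 kcal/mol for the barrier in electronic energy above the separated molecules at ωB97M-V/def2-TZVP//B3LYP-D3(BJ)/def2-SVP in the gas phase lies 1.5 kcal/mol under the calculated value and counts as a hit.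

How much of that value depends on the method, with the geometries left alone? The barrier in electronic energy above the separated molecules in the gas phase, always with the saddle point and the minima on both sides as optimised at B3LYP-D3(BJ)/def2-SVP, comes to 6.7 kcal/mol at B3LYP-D3(BJ)/def2-SVP, 10.2 kcal/mol at M06-2X/6-31G(d), 11.6 kcal/mol at ωB97X-D/def2-SVP, 21.0 kcal/mol at ωB97X-D/def2-TZVP and 17.5 kcal/mol at ωB97M-V/def2-TZVP. Each of these can be held against the method that made the geometries. Here, in electronic energy in the gas phase, the change from B3LYP-D3(BJ)/def2-SVP to M06-2X/6-31G(d)//B3LYP-D3(BJ)/def2-SVP raises the barrier, counted from the separated molecules, by 3.5 kcal/mol. Likewise, in electronic energy in the gas phase, the change from B3LYP-D3(BJ)/def2-SVP to ωB97X-D/def2-SVP//B3LYP-D3(BJ)/def2-SVP raises the barrier, counted from the separated molecules, by 4.9 kcal/mol. Finally, in electronic energy in the gas phase, the change from B3LYP-D3(BJ)/def2-SVP to ωB97X-D/def2-TZVP//B3LYP-D3(BJ)/def2-SVP raises the barrier, counted from the separated molecules, by 14.3 kcal/mol.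

Where does the step lead? The path ends with a reaction energy in electronic energy between the minima at the two ends of the path at ωB97M-V/def2-TZVP//B3LYP-D3(BJ)/def2-SVP in the gas phase that comes to -31.3 kcal/mol. The same path shows a reaction energy in electronic energy between the minima at the two ends of the path at B3LYP-D3(BJ)/def2-SVP in the gas phase that comes to -35.0 kcal/mol. The step also carries a reaction energy in electronic energy between the separate, relaxed molecules of the two sides at ωB97M-V/def2-TZVP//B3LYP-D3(BJ)/def2-SVP in the gas phase that comes to -37.9 kcal/mol. The blind forecast of -30.0 kcal/mol for the reaction energy in electronic energy between the separate, relaxed molecules of the two sides at ωB97M-V/def2-TZVP//B3LYP-D3(BJ)/def2-SVP in the gas phase lies 7.9 kcal/mol over the calculated value.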